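`C/[C:7]([CH3:8])=[CH:3]/[CH:5]=[N:6]/C1CC1>>C[C:7](=[CH2:8])/[CH:3]=[CH:5]\[NH:6]C1CC1`

`C/[C:7]([CH3:8])=[CH:3]/[CH:5]=[N:6]/Cc1ccccc1>>C[C:7](=[CH2:8])/[CH:3]=[CH:5]\[NH:6]Cc1ccccc1`

Each of the two reactions drawn here, read from left to right, is a [1,5] sigmatropic shift of hydrogen from a methyl group, cis to the imine carbon and facing the lone pair of nitrogen, to the nitrogen of a 1-azadiene, giving a dienamine.

What stays the same in the cyclopropyl member and the benzyl member is the whole reacting stretch of the molecule. Each starts as an imine with N6 double-bonded to C5. C5 is joined to C3, and C3 is double-bonded to C7. C7 carries two methyl groups, and C8 is the carbon of the one that holds H8. In both reactions H8-N6 forms and H8-C8 breaks. Along the chain, C8-C7 rises to a double bond, C3-C5 rises to a double bond, C7-C3 drops to a single bond and C5-N6 drops to a single bond. The other methyl group on C7 stays as it is. The one change from member to member is the group on N6, an atom that gains a bond in the reaction. The cyclopropyl member has a three-membered carbon ring in that position, attached through a ring carbon. The benzyl member has a methylene carrying a phenyl ring, with the methylene carbon bonded to N6. Each product is a dienamine that keeps its group on N6 and has H8 there as well, and N6 and C7 stand cis across the C3-C5 double bond.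

The numbers compared are electronic energies in the gas phase; the geometries come from B3LYP-D3(BJ)/def2-SVP for both levels; which barrier is the lower is said only for gaps over 1.0 kcal/mol; the two barriers have one kind of zero: the reactant at its lowest located minimum.

The barriers at B3LYP-D3(BJ)/def2-SVP are 28.6 kcal/mol for the cyclopropyl member and 25.7 kcal/mol for the benzyl member; the benzyl member's is the lower by 2.9 kcal/mol.

The cyclopropyl member comes to a barrier of 32.4 kcal/mol at ωB97M-V/def2-TZVP, the benzyl member to one of 28.9 kcal/mol; between the two lies a gap of 3.5 kcal/mol, the benzyl member being the lower.

The barriers move by +3.8 kcal/mol for the cyclopropyl member and by +3.2 kcal/mol for the benzyl member between B3LYP-D3(BJ)/def2-SVP and ωB97M-V/def2-TZVP; the gap between the two, counted as the benzyl member's barrier less the cyclopropyl member's, changes from -2.9 kcal/mol to -3.5 kcal/mol, by 0.6 kcal/mol.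

With 59 pairs of 47 reactions of this class counted, 3.9 kcal/mol is the median size of a barrier's move and 0.3 kcal/mol that of a gap's; eight of ten gaps move by 0.8 kcal/mol or less; the order that is called at B3LYP-D3(BJ)/def2-SVP, in 44 pairs, stands at ωB97M-V/def2-TZVP in 39, is turned round in none and is too close to call in 5; the count holds this pair too.

For a further pair of this class, the estimate of the gap at ωB97M-V/def2-TZVP is the gap at B3LYP-D3(BJ)/def2-SVP, to within 0.8 kcal/mol in eight cases of ten; against a gap's 0.3 kcal/mol, a barrier's own median move is 3.9 kcal/mol: twice as much or more; what is counted is how the change of level carries through a pair, not the error of either level.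

With 0.6 kcal/mol, the move of this pair's gap lies within the 0.8 kcal/mol that eight of ten keep; the order of the two holds, with the benzyl member the lower at B3LYP-D3(BJ)/def2-SVP as at ωB97M-V/def2-TZVP.

How often such an estimate holds was counted on some computed cases of the class; for further cases it may hold less often.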